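Take this reaction and read off the groups on its reacting atoms: `COC[N+:8](=[CH2:7])[CH-:3][CH:6]=[C:5](C)[CH3:1]>>COC[N:8]([CH3:7])/[CH:3]=[CH:6]\[C:5](C)=[CH2:1]`. The step drawn here, read from left to right, is a [1,6] shift of hydrogen from a methyl group, cis to the dipole on the far carbon of the vinyl group, to the methylene end of a vinyl azomethine ylide, giving an N-methyl-1-aminodiene. What sits on the nitrogen, N8, in the ylide? There is a methoxymethyl group, then C7, a methylene end joined to N8 by a double bond, and C3. N8 carries the formal positive charge. C3 carries the formal negative charge and one hydrogen, and it is bonded to C6. C6 has one hydrogen and a double bond to C5. And what stands on C5? Two methyl groups stand there; C1 is one of them, and you can find H1 among its three hydrogens. Now turn to the right-hand side, a neutral diene with no formal charges. Which bonds are new and which are gone? H1-C7 forms and H1-C1 breaks, so H1 passes from C1 to C7. N8-C7 drops to a single bond, and C6-C3 rises to a double bond. C5-C6 drops to a single bond, and C1-C5 rises to a double bond. On this side C7 is a methyl group on N8, C1 is a methylene end with two hydrogens, and C5 carries one methyl group besides. One set of geometries, optimised at B3LYP-D3(BJ)/def2-SVP, serves both levels; the energies are electronic, in the gas phase; by reaction energy is meant the difference between the reactant and the product, each at its lowest located minimum. At B3LYP-D3(BJ)/def2-SVP this step's reaction energy is -21.4 kcal/mol; at ωB97M-V/def2-TZVP it is -26.4 kcal/mol; that is a shift of -5.0 kcal/mol. Within the class, over 127 counted steps, shifts run from -5.7 kcal/mol to -3.3 kcal/mol in eight cases of ten, with a median of -4.5 kcal/mol; this step is among those counted and lies inside that span. On a further step of the class, the class's rule gives that step's reaction energy at ωB97M-V/def2-TZVP as the one at B3LYP-D3(BJ)/def2-SVP less 4.5 kcal/mol, give or take 1.2 kcal/mol (how far that span reaches from its median); such a margin covers the move from one level to the other and says nothing of the error left at the second. On this step: -21.4 kcal/mol less 4.5 kcal/mol gives -25.9 kcal/mol, where ωB97M-V/def2-TZVP gives -26.4 kcal/mol, a gap of 0.5 kcal/mol, inside the margin; taken over unchanged, the value at B3LYP-D3(BJ)/def2-SVP would lie 5.0 kcal/mol from the one at ωB97M-V/def2-TZVP.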